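I begin with the bonds that form and break: `COC(=O)[C@]12[C@H](C)[C@H](C[C@H](O)[C@H]1O)O[C@H]2[C:6](C)=[O:5].[RuH2:4]<-1<-2(<-[C-]#[O+])<-[NH:1](CC[P]1(C)C)CC[P]2(C)C>>COC(=O)[C@]12[C@H](C)[C@H](C[C@H](O)[C@H]1O)O[C@H]2[C@@H:6](C)[O-:5].[RuH+:4]<-1<-2(<-[P](CC[NH:1]2CC[P]1(C)C)(C)C)<-[C-]#[O+]`

In the drawing C6-H4 forms while Ru4-H4 breaks. The step is the shift of a hydride from a pincer complex of ruthenium to a carbonyl group, as far as the ion pair. The two drawn molecules make up a single complex at the start. The origin of both energies and geometries is OrbMol v2 (a neural network potential). The ligands of Ru4 at the start include carbon monoxide and an amine pincer with two dimethylphosphino arms. Ru4 also holds another hydride, beside H4. I turn to the organic partner. C6 carries a methyl group and O5. It hangs on a ring carbon beside the ring oxygen. A methyl ester sits on the neighbouring ring carbon. Hydroxyl groups sit on the other ring. This is a single step of the cycle, from a complex treated as already formed. H1 sits on N1, and N1 is bonded to Ru4.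

The forecaster saw the drawing, the kind of step, the method and a note on the starting form, but no number. The forecaster judged the metal a strong donor: the hydrides, the phosphine arms and the amine pushed density onto ruthenium, and carbon monoxide did not offset that push. It reasoned that the other hydride weakened Ru4-H4 and left H4 easy to release. It expected H1 to hold O5 as charge built, with the nearby hydroxyl groups perhaps helping. It judged that an outer-sphere approach needed no open site on the metal, which pointed to a modest barrier. It weighed the cost of separating charge in the gas phase against the tight hold on the alkoxide and the strong new carbon-hydrogen bond, and it expected a mildly uphill step. It reasoned that an uphill step placed the saddle point somewhat past the midpoint, with the forming bond still long and Ru4-H4 stretched only modestly.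

Now I turn to the calculation. OrbMol v2 aims to copy ωB97M-V/def2-TZVPD, and a small network taught at this level on similar steps corrected the electronic energies. The electronic energies contain no zero-point energy, while a hydrogen moves in this step. What does the climb cost? The zero is the starting minimum, in gas-phase electronic energy. I get a 7.3 kcal/mol barrier. The start is one located arrangement of the partners, in one conformer, which need not be the lowest. For the barrier the forecast was 10.5 kcal/mol, 3.2 kcal/mol too high. Now I look at the other end. The end lies 2.5 kcal/mol above the start. The forecast of 4.0 kcal/mol for end minus start ended up 1.5 kcal/mol too high. I also note 4.8 kcal/mol for the reverse step.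

Next I take the geometry, starting with the moving hydrogen. At the saddle point C6-H4 is 1.64 Å. For C6-H4 in the transition structure the forecast was 1.58 Å, 0.06 Å too short. Ru4-H4 is 1.77 Å in the transition state. The guess for Ru4-H4 in the transition state, 1.82 Å, came out 0.05 Å too long. The angle Ru4-H4-C6 measures 142° in the transition structure. Then I check the carbonyl group. At the transition state O5-C6 comes to 1.25 Å. Then I check the partner on nitrogen. O5···H1 comes to 1.97 Å at the saddle. N1-H1 reads 1.03 Å at the saddle point. The angle N1-H1-O5 measures 145° in the transition structure. At the saddle point Ru4-N1 measures 2.19 Å. Bond lengths at the start and the end are left out, as too few were checked. Where does O5 finish? The step ends at an ion pair, in which O5 is held by H1 on N1. And where does H4 finish? At the end H4 still bridges to Ru4, though no bond is drawn.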